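The forecaster had before it the drawn structures of `C[C:3](=[O:7])[CH:4](N)[C:5](C)=O` and `C[C:5](=O)[O:7]/[C:3](C)=[CH:4]/N`, the list of bonds that change, and the name of the method; it had no geometry, no energy and no frequency. The drawn structures themselves say a good deal. In the diketone, C4 carries an amino group and two acetyl groups, one through C3 and one through C5. In the product the acetyl carbon C5 has left C4 and sits on O7, the oxygen that was the carbonyl oxygen of C3. C5-O7 forms and C4-C5 breaks. C4-C3 rises to a double bond, and C3-O7 drops to a single bond. The reacting atoms C3, C4, C5 and O7 form a ring of four atoms at the transition state, with the migrating carbon passing from one terminus to the other.

From this the forecaster reasoned that an acyl migration through a four-centre array should be costly and would proceed with charge separation. It pictured the acetyl fragment as acylium-like, and it pictured the remainder as enolate-like. The forecaster thought that the amino group on C4 would ease the build-up of negative charge there, and that O7 would be a willing partner for the migrating carbon. The forecaster judged that the constraint of the small ring and the breaking of a carbon-carbon single bond would nonetheless keep the barrier above typical pericyclic values, though it expected the barrier to stay below the cost of a simple homolysis. The two minima were expected to be close in stability, so the forecaster inferred that the transition state would lie near the middle of the path. For the geometry, the forecaster expected the breaking bond to be stretched well past its normal length while the forming bond would still be long, with the acetyl carbon roughly equidistant from C4 and O7.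

The optimised path can now be followed item by item. As to its form, the path runs in one stage, and the saddle point carries a single imaginary frequency of 698i cm-1. The breaking bond comes first in the geometry: the calculation has C4-C5 measuring 1.55 Å at the reactant end of the path and C4-C5 measuring 2.10 Å at the transition state. The forecast of 2.05 Å for C4-C5 is 0.05 Å shorter than the calculated value and counts as a hit. The forming bond is found with C5-O7 measuring 1.77 Å, on its way to C5-O7 measuring 1.36 Å at the product end of the path. For this distance, the blind forecast of 1.85 Å for C5-O7 at the transition state is 0.08 Å longer than the calculated value and counts as a hit.

How far each bond has changed is a separate question from its length, and it needs a definition: by bond order is meant the Wiberg bond order in the IAO basis, by charge the IAO charge, at B3LYP-D3(BJ)/def2-SVP. The saddle point shows a bond order of 0.49 for C5-O7 at the transition state and a bond order of 0.36 for C4-C5. The two bonds that only change their order stand at a bond order of 1.29 for C4-C3 and a bond order of 1.34 for C3-O7. Expressed as progress, C5-O7 stands at 45% of its change in bond order, while C4-C5 stands at 62% of its change in bond order. For the pair, on average the two forming and breaking bonds stand at 54% of their change in bond order. On the position of the saddle point along the path, the blind forecast that the transition state would be central holds: the transition state is central.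

The energies remain, and their convention is stated once: what follows is electronic energy at ωB97M-V/def2-TZVP on geometries from B3LYP-D3(BJ)/def2-SVP in the gas phase wherever nothing else is named, with each barrier counted from the minimum at the reactant end of the path. Between the diketone and the enol ester the calculation finds a 3.2 kcal/mol reaction energy in electronic energy between the minima at the two ends of the path at ωB97M-V/def2-TZVP//B3LYP-D3(BJ)/def2-SVP in the gas phase. The acyl shift itself has a barrier in electronic energy above the minimum at the reactant end of the path at ωB97M-V/def2-TZVP//B3LYP-D3(BJ)/def2-SVP in the gas phase that comes to 54.4 kcal/mol. Set beside that number, the blind forecast of 38.0 kcal/mol for the barrier in electronic energy above the minimum at the reactant end of the path at ωB97M-V/def2-TZVP//B3LYP-D3(BJ)/def2-SVP in the gas phase lies 16.4 kcal/mol under the calculated value.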